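What exactly changes in this step, and how much does the number for it depend on the way it is computed?

Let us begin with the groups at the reacting atoms, which can all be read from the drawing: `CO[B:3](OC)[CH2:6][C:5]#[CH:4].CC(C)(Br)[CH:9]=[O:7]>>CO[B:3](OC)[O:7][C@H:9](C(C)(C)Br)[CH:4]=[C:5]=[CH2:6]`. As drawn, from left to right, this step is a propargylboration of an aldehyde, in which the far end of the triple bond takes the carbonyl carbon over a ring of six.

One molecule on the left is an organoboron compound: B3 carries two methoxy groups and the methylene carbon C6, and C6 is joined to C5, the inner carbon of a triple bond whose outer carbon, C4, bears one hydrogen. The other is an aldehyde: its carbonyl carbon C9, double-bonded to O7, bears one hydrogen and a carbon that holds two methyl groups and a bromine atom. On the right stands a single molecule, an allene. New on this side are the bonds C4-C9 and B3-O7, and the bond C6-B3 is gone. C5-C6 rises to a double bond. C4-C5 is drawn double here, and O7-C9 is drawn single. B3 now carries three oxygen atoms and no carbon. C9 bears O7, C4, one hydrogen and the bromine-carrying carbon, and it is drawn as a stereocentre with one defined configuration.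

The comparison is of electronic energies in the gas phase; the two levels differ in how the energy is computed, not in the structures: the geometries are those of B3LYP-D3(BJ)/def2-SVP; reaction energies are differences between the separate, relaxed molecules of the two sides. For this step the calculation gives a reaction energy of -49.1 kcal/mol at B3LYP-D3(BJ)/def2-SVP and of -43.5 kcal/mol at B3LYP-D3(BJ)/def2-TZVP: a shift of +5.6 kcal/mol. For this class (34 counted steps), the shift has a median of +5.3 kcal/mol, eight of ten from +4.8 kcal/mol to +6.3 kcal/mol; among those counted, this step lies inside that span. For a further step of this class, the reaction energy at B3LYP-D3(BJ)/def2-TZVP is estimated as the one at B3LYP-D3(BJ)/def2-SVP plus 5.3 kcal/mol, usually to within 1.0 kcal/mol, that span's farthest reach from its median; the margin tells how well the one level can stand in for the other in this class, not how accurate either is. Applied to this step, the rule turns -49.1 kcal/mol into -43.8 kcal/mol (plus 5.3 kcal/mol), against -43.5 kcal/mol at B3LYP-D3(BJ)/def2-TZVP; the difference, 0.3 kcal/mol, is inside the margin.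

How often such an estimate holds was counted on some computed cases of the class; for further cases it may hold less often.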